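How high is the barrier of `C[CH:4](C(=O)O)/[N:9]=[CH:3]\[CH3:6]>>C[C:4](C(=O)O)=[N+:9]=[CH-:3].[CH4:6]`, and how far does that barrier depend on the kind of calculation behind it?

One bond has to be made, C6-H4, and two have to be broken, C6-C3 and C4-H4. Its class: steps of two public data sets, computed anew, in which bonds between the same elements form, break and change their order in the same pattern.

Now take the reactant, `[CH3:6]/[CH:3]=[N:9]\[CH:4](C)C(=O)O`, atom by atom. It is an open-chain imine with no ring anywhere in it. N9 has two neighbours: it is singly bonded to C4 and doubly bonded to C3. C4 is a saturated carbon with four substituents: N9, the hydrogen H4, a methyl group and a carboxylic acid group. C3 is the imine carbon, and it bears N9, one hydrogen of its own and the methyl carbon C6.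

In this step H4 parts from C4 and ends up on C6, while C6 parts from C3. C6 already carries three hydrogens of its own, and with H4 as its fourth it departs as methane, `C`. One molecule goes in and two molecules come out. Both carbons that lose a partner stay attached to N9, and no bond to oxygen stands among the changes: the acid group keeps its own hydrogen.

In the other product, `[CH-:3]=[N+:9]=[C:4](C)C(=O)O`, C4-N9 rises to a double bond. N9, now doubly bonded to both of its carbons, bears a formal positive charge. C3, left with N9 and its one hydrogen, bears a formal negative charge. C4 carries the methyl group and the carboxylic acid group.

Electronic energies in the gas phase, barriers from the minimum at the reactant end of the path; both levels on geometries from B3LYP-D3(BJ)/def2-SVP. From B3LYP/def2-SVP to B3LYP-D3(BJ)/def2-SVP this step's barrier goes from 82.8 kcal/mol to 82.6 kcal/mol: by -0.2 kcal/mol. For that change the class's median is -0.2 kcal/mol over 79 steps computed alike; eight of ten lie between -0.6 kcal/mol and +0.7 kcal/mol; this step lies inside that span. A small median move, -0.2 kcal/mol: what counts on a next step of this class computed alike is the allowance, 0.9 kcal/mol around the barrier at B3LYP/def2-SVP with the median added: it held in eight of ten or more of these steps. For this step too the sum came within the allowance: 82.6 kcal/mol, 0.0 kcal/mol from its barrier at B3LYP-D3(BJ)/def2-SVP; taken as it is, the barrier at B3LYP/def2-SVP misses that at B3LYP-D3(BJ)/def2-SVP by 0.2 kcal/mol; this step is itself among the 79 steps counted.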